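Question: how high is the barrier for the exchange of two neighbouring groups in `C[C@@H](O)[C@H](O)[C@@H](C)OO`, and how is it estimated from related reactions?

What can be said about this barrier before anything is computed for this molecule? Start with the drawings. The labelled reactant is `C[C@@H:8](O)[C@H:1](O)[C@@H:2](C)[O:5]O` and the labelled product is `C[C@@H:8](O)[C@@H:2](C)[C@H:1](O)[O:5]O`. In the reactant, C1 carries a hydroxyl group and is joined to C8 on one side and to C2 on the other. C2 carries a methyl group and the hydroperoxy oxygen O5. In the product, C8 is joined to C2, and O5 is joined to C1. Two bonds form, C2-C8 and C1-O5. Two bonds break, C1-C8 and C2-O5. The bond between C1 and C2 stays, and the two groups trade places across it. The reacting atoms form a ring of four atoms at the transition state.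

To what family of reactions does this exchange belong, and over which reactions are its statistics counted?

The members of the class share this much: C2-C8 and C1-O5 form, and C1-C8 and C2-O5 break, from one reactant molecule, in the RGD1 data set, computed anew at B3LYP-D3(BJ)/def2-SVP. Nothing else is shared by rule. The numbers of the class are counted over the 57 reactions of this class from the RGD1 data set that we have computed anew, each with a path of our own that joins its two ends.

An energy scale is needed next: what follows is electronic energy at ωB97M-V/def2-TZVP on geometries from B3LYP-D3(BJ)/def2-SVP in the gas phase wherever nothing else is named, with each barrier counted from the minimum at the reactant end of the path. The anchor of the estimate is a median barrier of the class of 86.7 kcal/mol in electronic energy above the minimum at the reactant end of the path. The upper end of the spread is marked by a 90th-percentile barrier of the class of 93.4 kcal/mol.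

What does the card say for this molecule? Here the class card's estimate of 86.7 kcal/mol for the barrier in electronic energy above the minimum at the reactant end of the path at ωB97M-V/def2-TZVP//B3LYP-D3(BJ)/def2-SVP in the gas phase, made without this reaction, came out 2.0 kcal/mol too high. How well the card does over its own reactions is told by a mean absolute error of 4.1 kcal/mol for the card's own estimate of the barrier in electronic energy (the median of the other members), each member left out in turn.

Now the molecule itself. The optimised path has a barrier of 84.7 kcal/mol in electronic energy above the minimum at the reactant end of the path at ωB97M-V/def2-TZVP//B3LYP-D3(BJ)/def2-SVP in the gas phase. Between its ends lies a reaction energy of -2.0 kcal/mol in electronic energy between the minima at the two ends of the path at ωB97M-V/def2-TZVP//B3LYP-D3(BJ)/def2-SVP in the gas phase.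

Where do the four bonds stand at the saddle point? The card offers lengths as well. For the new bond to oxygen it has a median C1-O5 length of 2.38 Å at the transition states of the class and a 90th-percentile C1-O5 length of 2.48 Å. For the carbon-carbon bond that breaks it has a median C1-C8 length of 2.23 Å and a 10th-percentile C1-C8 length of 2.06 Å. Applied to this reaction, the class card's estimate of 2.15 Å for C2-C8 at the transition state, made without this reaction, came out 0.09 Å too short, and the class card's estimate of 2.38 Å for C1-O5 at the transition state, made without this reaction, came out 0.08 Å too short. For the breaking pair, the class card's estimate of 2.23 Å for C1-C8 at the transition state, made without this reaction, came out 0.10 Å too long, and the class card's estimate of 2.17 Å for C2-O5 at the transition state, made without this reaction, came out 0.21 Å too short. The computed saddle point itself shows 2.24 Å for C2-C8 and 2.46 Å for C1-O5 and 2.13 Å for C1-C8 and 2.38 Å for C2-O5 at the transition state.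

How far has the change gone in terms of bond orders? For this, the bond orders are of Wiberg's kind, in the IAO basis, at B3LYP-D3(BJ)/def2-SVP. By that count, this is a central transition state. Among the breaking bonds, at the transition state, C2-O5 is further along than C1-C8. Among the forming bonds, at the transition state, C2-C8 is further along than C1-O5. Across the two pairs, at the transition state, C2-C8 is less advanced than C1-C8.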